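Take the drawing at face value: `FC(F)(F)[C:7]#[N+:2][S-:8].C/[CH:3]=[N:6]/c1ccccc1>>C[C@@H:3]1[C:7](C(F)(F)F)=[N:2][S:8][N:6]1c1ccccc1`. The trifluoromethyl group stands directly on C7, and C7 is joined to N2, which is joined to S8. S8 bears a formal negative charge and N2 a formal positive one. On the other side, C3 carries a methyl group and a hydrogen, and N6 carries a phenyl group. Partner A is `FC(F)(F)[C:7]#[N+:2][S-:8]`, which bears N2, C7 and S8, and partner B is `C/[CH:3]=[N:6]/c1ccccc1`, which bears C3 and N6. The step drawn here, read from left to right, is a 1,3-dipolar cycloaddition of a nitrile sulfide to an imine. This way round is computed here as a rival to the other one; whether partners of these two kinds take it in an experiment is not said here.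

What must change? Two bonds form, C7-C3 and S8-N6. C3-N6 drops to a single bond, and C7-N2 is drawn triple on the left and double on the right. The product as drawn holds a five-membered ring. None of this tells us what lies between the two ends, so the sceptic has to ask: does an intermediate stand on the way? In the calculation, the path runs in one stage.

How long are the new bonds at that one saddle point? The optimised structure has C7-C3 at 2.10 Å and S8-N6 at 2.76 Å at the transition state. For comparison, the finished ring has C7-C3 at 1.54 Å at the product end of the path and S8-N6 at 1.77 Å.

A length is one measure and a bond order is another. Charges are IAO charges and bond orders are Wiberg bond orders in the IAO basis, at B3LYP-D3(BJ)/def2-SVP. What do the orders say about the new bonds? The bond order of S8-N6 at the transition state, 0.21, is smaller than that of C7-C3, 0.35. Set against the whole change, C7-C3 stands at 37% of its change in bond order at the transition state, and S8-N6 stands at 22% of its change in bond order. As for the sequence, along the path S8-N6 lags behind C7-C3. And the two bonds drawn as multiple in the reactants? Here stand a bond order of 2.04 for C7-N2 at the transition state and a bond order of 1.55 for C3-N6.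

Where, then, does this point lie between the two ends? The two forming bonds have made 29% of their change in bond order on average, and the saddle point is early.

Does either partner hand charge to the other on the way up? The calculation has a net charge of 0.00 e on partner A at the transition state and a net charge of 0.00 e on partner B at the transition state. What about the terminal atom of partner A, taken alone? S8 starts with a charge of -0.04 e on S8 at the reactant end of the path and then carries a charge of 0.17 e on S8 at the transition state.

Only now the energies: how high is the climb, and where does the step end? The level is ωB97M-V/def2-TZVP//B3LYP-D3(BJ)/def2-SVP in the gas phase and the energies are given in electronic energy, unless something else is named; a barrier is counted from the complex of the two partners. The climb comes out as an 18.1 kcal/mol barrier in electronic energy above the complex of the two partners at ωB97M-V/def2-TZVP//B3LYP-D3(BJ)/def2-SVP in the gas phase. The step as a whole has a -38.1 kcal/mol reaction energy in electronic energy between the minima at the two ends of the path at ωB97M-V/def2-TZVP//B3LYP-D3(BJ)/def2-SVP in the gas phase.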